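You have two molecules in front of you, so let us put the reaction on the board: `C[C:3]#[C:6]C.C[B:9](Cl)[Cl:5]>>C/[C:3](=[C:6](\C)[Cl:5])[B:9](C)Cl`. What sits at the reacting atoms? The alkyne `C[C:3]#[C:6]C` carries a methyl group on each carbon of its triple bond, C3 and C6. Its partner `C[B:9](Cl)[Cl:5]` has a boron atom, B9, bearing a methyl group and two chlorine atoms, and one of those chlorines is Cl5. As drawn, from left to right, this step is a haloboration of an alkyne, boron and the halogen adding to one side over four centres. What does the right side hold? It holds one molecule, the alkene `C[B:9](Cl)/[C:3](C)=[C:6](/C)[Cl:5]`. Which bonds are new there? C3-B9 forms and C6-Cl5 forms, while B9-Cl5 is lost. And what of C3-C6? It is a triple bond on the left and a double bond on the right. The drawing places B9 and Cl5 on one side of that double bond and the two methyl groups on the other. For both reaction energies the reactant side's energy is taken off the product side's: a difference between the separate, relaxed molecules of the two sides; the geometries, the harmonic frequencies and the energies all come from one level, B3LYP-D3(BJ)/def2-SVP in the gas phase; the class is one in which two molecules become one. A correction of +2.5 kcal/mol leads from this step's reaction energy of -12.6 kcal/mol in electronic energy to -10.1 kcal/mol with zero-point energy. The correction is a change in zero-point energy, the energy that every vibration keeps even at absolute zero: one molecule made from two has more vibrations than the two had together. Leaving the class aside and counting all 22,029 computed steps in which two molecules become one, none larger than 28 non-hydrogen atoms, the corrections have their median at +4.5 kcal/mol; +3.4 kcal/mol to +5.6 kcal/mol holds four in five; a step of an unknown class can go by this: add 4.5 kcal/mol to its electronic reaction energy, give or take 1.1 kcal/mol. That count is mostly of cycloadditions, though, and a whole class of any kind can lie outside its margin. Counting this class alone, 62 steps give a median correction of +2.7 kcal/mol, four in five between +2.4 kcal/mol and +3.1 kcal/mol; this step lies inside that range. With the class known, add 2.7 kcal/mol to a further step's electronic reaction energy to get the one with zero-point energy, with a margin of 0.4 kcal/mol (how far that range reaches from its median); both margins are on the correction between the two kinds of energy, neither on the level's own error. For this step the count of molecules alone leads to -8.1 kcal/mol, the calculation to -10.1 kcal/mol: a gap of 2.0 kcal/mol, outside the count's margin of 1.1 kcal/mol. By the class's median, -12.6 kcal/mol plus 2.7 kcal/mol, the estimate for this step is -9.9 kcal/mol: a gap of 0.2 kcal/mol to the computed -10.1 kcal/mol, inside the class's margin of 0.4 kcal/mol; the nearer estimate is the class's.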